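Before any number is trusted, what do the drawn structures say? The reactant `[H]/N=[C:5]1/[C:7](=C)[NH:3][NH:4][CH2:6]1` is a ring of five atoms as drawn: C5, C7, N3, N4 and C6. C5 carries an imine nitrogen outside the ring, and C7 next to it carries a methylene group outside the ring. N3 and N4 are neighbours, each with one hydrogen, and C6 is a methylene group between N4 and C5.

What has to happen to reach `[NH+]#[C:5][CH2-:6]` and `[H]/[N:4]=[NH+:3]/[C-:7]=C`? C5-C7 breaks and C6-N4 breaks. The ring then falls into two fragments: C5 and C6 leave with the imine nitrogen, while C7, N3 and N4 stay joined and keep the outer methylene group. Both products are drawn with separated formal charges. At the saddle point the reacting atoms form a ring of five atoms.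

How high is the barrier, and on what convention is it counted? A sceptic wants that fixed before reading any energy: what follows is electronic energy at B3LYP-D3(BJ)/def2-SVP in the gas phase wherever nothing else is named, with each barrier counted from the minimum at the reactant end of the path. The saddle point and the minima on both sides were optimised at B3LYP-D3(BJ)/def2-SVP, and the two other levels are single points on those structures.

The next thing to know is how much the barrier moves when the level changes. Take the neighbour in name to begin with: going from B3LYP-D3(BJ)/def2-SVP to B3LYP/def2-SVP//B3LYP-D3(BJ)/def2-SVP, in electronic energy in the gas phase, moves the barrier, counted from the minimum at the reactant end of the path, by 0.2 kcal/mol, which counts as about the same. What about the third level? Here going from B3LYP-D3(BJ)/def2-SVP to M06-2X/def2-TZVP//B3LYP-D3(BJ)/def2-SVP, in electronic energy in the gas phase, raises the barrier, counted from the minimum at the reactant end of the path, by 5.0 kcal/mol.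

Only now the barriers themselves, in that order of levels. The optimisation level yields an 80.7 kcal/mol barrier in electronic energy above the minimum at the reactant end of the path at B3LYP-D3(BJ)/def2-SVP in the gas phase. For the second level the calculation finds an 80.5 kcal/mol barrier in electronic energy above the minimum at the reactant end of the path at B3LYP/def2-SVP//B3LYP-D3(BJ)/def2-SVP in the gas phase. The third single point comes out as an 85.7 kcal/mol barrier in electronic energy above the minimum at the reactant end of the path at M06-2X/def2-TZVP//B3LYP-D3(BJ)/def2-SVP in the gas phase.

And where do the products lie, counted between the two ends of the path? The geometry's own level has a reaction energy of 72.4 kcal/mol in electronic energy between the minima at the two ends of the path at B3LYP-D3(BJ)/def2-SVP in the gas phase. Next stands a reaction energy of 70.4 kcal/mol in electronic energy between the minima at the two ends of the path at B3LYP/def2-SVP//B3LYP-D3(BJ)/def2-SVP in the gas phase. The series closes with a reaction energy of 75.2 kcal/mol in electronic energy between the minima at the two ends of the path at M06-2X/def2-TZVP//B3LYP-D3(BJ)/def2-SVP in the gas phase.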